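At the reactant end of the path, before any bond has started to change, the step stands as `C/[N+:4]([CH2-:7])=[CH:3]\C#N.C/[CH:9]=[CH:8]/C=O>>C[N:4]1[CH2:7][C@H:8](C=O)[C@@H:9](C)[C@@H:3]1C#N`. The step drawn here, read from left to right, is a 1,3-dipolar cycloaddition of an azomethine ylide to an alkene. The azomethine ylide is `C/[N+:4]([CH2-:7])=[CH:3]\C#N`, with a chain of three heavy atoms: C7, N4 and C3. N4 bears the formal positive charge, a methyl group and a double bond to C3. C7 is a methylene end with the formal negative charge and a single bond to N4. C3 carries one hydrogen and the cyano group. The alkene is `C/[CH:9]=[CH:8]/C=O`, an unsaturated aldehyde whose carbon-carbon double bond joins C9 to C8. C9 carries one hydrogen and a methyl group. C8 carries one hydrogen and the formyl group, so the carbon-oxygen double bond of that group stands one atom away from C8. Each alkene carbon thus bears one group, whereas of the two ylide termini, C3 bears the cyano group and C7 bears none.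

The product, `C[N:4]1[CH2:7][C@H:8](C=O)[C@@H:9](C)[C@@H:3]1C#N`, shows which atoms pair up. C3-C9 forms, joining the carbon with the cyano group to the carbon with the methyl group. C7-C8 forms, joining the methylene end to the carbon with the formyl group. C9-C8 drops to a single bond. No bond breaks in the step as drawn, and the link between C7 and N4 is drawn single in both the ylide and the product. In the product, N4 has three single bonds, to its methyl group, to C7 and to C3, and the drawing shows no formal charge on any atom. The product is a saturated five-membered ring of one nitrogen and four carbons. Its ring runs from N4 through C7, C8, C9 and C3 back to N4. The substituents stay on the atoms that bore them: the methyl group on N4, the formyl group on C8, the methyl group on C9 and the cyano group on C3, while C7 keeps its two hydrogens. C3, C8 and C9 are each drawn with a defined configuration in the product. The shape of the transition state is endo, with the carbonyl of the formyl group s-cis to the reacting C9-C8 double bond.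

Counted from the complex of the two partners, the energies are electronic, at B3LYP-D3(BJ)/def2-SVP in the gas phase; how far a bond has come is measured by the share made of its change in Wiberg bond order from end to end of the path. 2.2 kcal/mol up to the saddle point, -38.5 kcal/mol from end to end of the path. The saddle point has C3-C9 at 2.25 Å (bond order 0.33) and C7-C8 at 2.58 Å (bond order 0.18). The 258 steps of its class, computed alike, have a median of 27% for how far the two forming bonds have come at the saddle point, and eight of ten lie between 20% and 30%; here it is 23% on the mean: this step lies inside that span. Halved at the median of their reaction energies, -43.0 kcal/mol, these steps show a median of 26% at the saddle points of the more downhill half and of 27% in the other half: in this class the two halves do not part clearly; this step is of the less downhill half. Three classes, computed alike and ordered by their median reaction energies, each with that median and, behind it, the median of how far the bonds have come at its saddle points: this step's class, 258 steps: -43.0 kcal/mol, 27%; a [2+2] cycloaddition of a ketene with a carbonyl compound to a beta-lactone, 342 steps: -30.7 kcal/mol, 34%; a [1,5]-sigmatropic hydrogen shift, 508 steps: -3.4 kcal/mol, 49%. For steps much like this one the more reliable ωB97M-V/def2-TZVP puts the reaction energy about 11 kcal/mol lower than B3LYP-D3(BJ)/def2-SVP does, which would make it about -50 kcal/mol for this step. At ωB97M-V/def2-TZVP the median reaction energy for this step's class would be about -52 kcal/mol in place of -43.0 kcal/mol.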